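Start with the groups on and next to the reacting atoms, as you see them drawn here: `C/[CH:4]=[CH:1]/[CH2:8][SiH2:7]Cc1ccccc1>>C[C@@H:4]([CH:1]=[CH2:8])[SiH2:7]Cc1ccccc1`. As drawn, from left to right, this step is a 1,3-silyl shift of an allylsilane. What does the reactant hold? Its chain begins with a methyl group on C4, and C4 also bears one hydrogen. A double bond joins C4 to C1, which bears one hydrogen as well, and that double bond is drawn trans, with the methyl group and C8 across from each other. C8 is a methylene carbon that links C1 to the silicon atom, Si7. And what sits on Si7? Two hydrogens and a benzyl group, whose own methylene carbon joins the silicon to an unsubstituted phenyl ring. You will find the benzyl group and both hydrogens on silicon unchanged on the other side of the arrow, and the methyl group stays on C4.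

Which bonds change? There are four, all among the labelled atoms. Si7-C4 forms. Si7-C8 breaks. C8-C1 rises to a double bond, and C1-C4 drops to a single bond. Reactant and product are isomers, with the same atoms on both sides.

What is new in the product, `[CH2:8]=[CH:1][C@H:4](C)[SiH2:7]Cc1ccccc1`? Silicon now stands on C4, which bears the methyl group, one hydrogen, Si7 and C1. Those are four different groups, and C4 is drawn as a stereocentre with a defined configuration. C1 and C8 make up a vinyl group, with C8 as its methylene end.

Counted from the reactant at its lowest located minimum: electronic energies, gas phase, geometries from B3LYP-D3(BJ)/def2-SVP throughout. From B3LYP-D3(BJ)/def2-SVP to B3LYP-D3(BJ)/def2-TZVP this step's barrier goes from 53.4 kcal/mol to 52.0 kcal/mol: by -1.4 kcal/mol. Over 135 steps of the class, computed alike, that change has a median of -1.3 kcal/mol; its middle eight tenths run from -1.6 kcal/mol to -0.9 kcal/mol: this step lies inside that span. A next step of this class computed alike: its barrier at B3LYP-D3(BJ)/def2-SVP plus the class's median, give or take 0.4 kcal/mol, is what to expect at B3LYP-D3(BJ)/def2-TZVP: it held in eight of ten or more of these steps. For this step the sum is 52.1 kcal/mol and the barrier at B3LYP-D3(BJ)/def2-TZVP 52.0 kcal/mol: 0.1 kcal/mol apart, within the allowance; without the median added the miss is 1.4 kcal/mol; this step is itself among the 135 steps counted.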